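`Cl[C:2]1=[CH:6]C[CH:3]=[CH:4]1.C[Si](C)(C)C[CH:7]=[O:5]`

The ring in which the bonds change holds six atoms: C6, C2, C4 and C3 from the diene, C7 and O5 from the heterodienophile, in the reaction as drawn, `Cl[C:2]1=[CH:6]C[CH:3]=[CH:4]1.C[Si](C)(C)C[CH:7]=[O:5]>>C[Si](C)(C)C[C@@H:7]1[C@@H:6]2C[C@@H:3]([CH:4]=[C:2]2Cl)[O:5]1`. As drawn, from left to right, this step is a hetero-Diels-Alder reaction of a diene with a heterodienophile. The transition state of this step is exo.

Reading round the ring, C6-C7 forms and C3-O5 forms. C7-O5 drops to a single bond, C6-C2 drops to a single bond and C4-C3 drops to a single bond, while C2-C4 rises to a double bond. The chlorine stays on C2, and the trimethylsilylmethyl group stays on C7. The diene is itself a five-membered ring, in which one methylene carbon links C3 to C6; in the product that carbon bridges the new six-membered ring.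

All of this can be read from the drawing. How high is the saddle point between these structures? How much does that height depend on the level at which the energy is evaluated, on unchanged geometries? And what does a continuum medium do to it?

What follows is electronic energy at ωB97M-V/def2-TZVP on geometries from B3LYP-D3(BJ)/def2-SVP in the gas phase, with each barrier counted from the separated molecules, wherever nothing else is named. For this step the calculation finds a 22.6 kcal/mol barrier at ωB97M-V/def2-TZVP//B3LYP-D3(BJ)/def2-SVP in the gas phase, in electronic energy, above the separated molecules.

That height is one value among several, all evaluated on the same structures. On the geometries optimised at B3LYP-D3(BJ)/def2-SVP, the saddle point's and those of the minima on both sides, the barrier in electronic energy above the separated molecules in the gas phase comes to 18.3 kcal/mol at B3LYP-D3(BJ)/def2-SVP, 25.9 kcal/mol at B3LYP/6-31G(d), 18.0 kcal/mol at B3LYP-D3(BJ)/6-31G(d), 23.6 kcal/mol at ωB97X-D/6-311+G(d,p) and 22.6 kcal/mol at ωB97M-V/def2-TZVP. Each entry can then be held against the level that produced the geometries, one comparison at a time. Set against B3LYP-D3(BJ)/def2-SVP, B3LYP/6-31G(d)//B3LYP-D3(BJ)/def2-SVP raises the barrier, counted from the separated molecules, by 7.6 kcal/mol; both barriers are in electronic energy in the gas phase. The next comparison keeps the functional and changes the basis set. Set against B3LYP-D3(BJ)/def2-SVP, B3LYP-D3(BJ)/6-31G(d)//B3LYP-D3(BJ)/def2-SVP moves the barrier, counted from the separated molecules, by 0.3 kcal/mol: the two values count as about the same; both barriers are in electronic energy in the gas phase. The third changes both. Set against B3LYP-D3(BJ)/def2-SVP, ωB97X-D/6-311+G(d,p)//B3LYP-D3(BJ)/def2-SVP raises the barrier, counted from the separated molecules, by 5.3 kcal/mol; both barriers are in electronic energy in the gas phase.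

The medium is the remaining question, and for it the level stays that of the geometries. Two continuum models of one solvent come next. Going from the gas phase to a conductor-like polarizable continuum model of acetonitrile at B3LYP-D3(BJ)/def2-SVP, in electronic energy, raises the barrier, counted from the separated molecules, by 1.7 kcal/mol; going from the gas phase to the SMD (solvation model based on density) continuum model of acetonitrile at B3LYP-D3(BJ)/def2-SVP, in electronic energy, raises the barrier, counted from the separated molecules, by 2.2 kcal/mol. The same two models are then applied to a second solvent. Going from the gas phase to a conductor-like polarizable continuum model of toluene at B3LYP-D3(BJ)/def2-SVP, in electronic energy, moves the barrier, counted from the separated molecules, by 0.9 kcal/mol: the two values count as about the same; going from the gas phase to the SMD (solvation model based on density) continuum model of toluene at B3LYP-D3(BJ)/def2-SVP, in electronic energy, raises the barrier, counted from the separated molecules, by 1.8 kcal/mol.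

There remains the place where the step leads. The step shows a reaction energy of -0.8 kcal/mol at B3LYP-D3(BJ)/def2-SVP in the gas phase, in electronic energy, between the minima at the two ends of the path. It also shows a reaction energy of -4.2 kcal/mol at ωB97M-V/def2-TZVP//B3LYP-D3(BJ)/def2-SVP in the gas phase, in electronic energy, between the minima at the two ends of the path.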